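Take the two partners as drawn, and look at which groups sit on the atoms that will react. In `COC(=O)[C:3]#[N+:9][N-:4]C` you have a chain of three atoms, C3, N9 and N4. C3 carries the ester group and has a triple bond to N9, which bears the formal positive charge. N4 bears the formal negative charge and a methyl group. Now the second partner, `CS(=O)(=O)[C:7](C)=[CH2:5]`. Its double bond joins C7 to C5. C5 is a methylene end, and C7 carries a methyl group and a methylsulfonyl group. Here is the step as drawn: `COC(=O)[C:3]#[N+:9][N-:4]C.CS(=O)(=O)[C:7](C)=[CH2:5]>>COC(=O)[C:3]1=[N:9][N:4](C)[CH2:5][C@@:7]1(C)S(C)(=O)=O`.

As drawn, from left to right, this step is a 1,3-dipolar cycloaddition of a nitrile imine to an alkene.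

Read the two sides against each other and you can name the changes. C3-C7 forms, a new bond from the ester-bearing carbon to the sulfonyl-bearing carbon, and N4-C5 forms, a new bond from the methyl-bearing nitrogen to the methylene end. In the drawn product C3, N9, N4, C5 and C7 make up a ring of five atoms. C7-C5 drops to a single bond. C3-N9 is drawn as a double bond in that ring and as a triple bond in the left-hand partner. In the ring, C7 keeps its methyl and methylsulfonyl groups, and C3 keeps the ester group.

Two conventions before any number. The bond orders are of Wiberg's kind, in the IAO basis and the charges are IAO charges. Unless the sentence names something else, read every energy as electronic energy at B3LYP-D3(BJ)/def2-SVP in the gas phase and every barrier as measured from the complex of the two partners.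

Where does the transition state lie? The transition state comes at 39% of the stretch of the path in which the bonds change. Now watch C3-C7 and N4-C5 there: the point at 39% of the stretch of the path in which the bonds change has an electronic energy at B3LYP-D3(BJ)/def2-SVP in the gas phase of 7.3 kcal/mol above the complex of the two partners, with 2.36 Å for C3-C7 (bond order 0.23), 2.28 Å for N4-C5 (0.27). How high is the barrier? The calculation gives a barrier of 7.3 kcal/mol at B3LYP-D3(BJ)/def2-SVP in the gas phase, in electronic energy, above the complex of the two partners. Beside it stands a barrier of 9.0 kcal/mol at ωB97M-V/def2-TZVP//B3LYP-D3(BJ)/def2-SVP in the gas phase, in electronic energy, above the complex of the two partners.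

And which of the two new bonds has come further at the transition state? N4-C5 and C3-C7 are about equally far along at the transition state. How far have the bond changes come on average? Judged by how far the bond changes have come at the transition state, 25% on average (under 40% early, over 60% late), the transition state is early; the per cent of the stretch says where it lies on the way, which is another measure. Do the two new bonds change together or one after the other? Along the path N4-C5 and C3-C7 change together. Where along the stretch does each reach the middle of its change? N4-C5 has made half of its change by 55% of the stretch of the path in which the bonds change, and C3-C7 has made half of its change by 58% of that stretch. The path has a single stage.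

Stay with C3-C7 and N4-C5 once again: the point at 100% of the stretch of the path in which the bonds change has an electronic energy at B3LYP-D3(BJ)/def2-SVP in the gas phase of 40.8 kcal/mol below the complex of the two partners, with 1.65 Å for C3-C7 (bond order 0.91), 1.55 Å for N4-C5 (0.94). From the point at 100% of that stretch the energy has 13.5 kcal/mol yet to fall to the minimum at the product end of the path. For the whole step the calculation finds a -54.3 kcal/mol reaction energy at B3LYP-D3(BJ)/def2-SVP in the gas phase, in electronic energy, between the minima at the two ends of the path.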